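We start at the reactant end of the path, with the ring as drawn on the left of this reaction: `C[C:9]1(C)[CH:7]=[CH:4][C:6](C(F)F)=[CH:5][S:1]1>>C[C:9](C)=[CH:7]/[CH:4]=[C:6](/C(F)F)[CH:5]=[S:1]`.

The step drawn here, read from left to right, is a six-electron ring opening of a 2H-thiopyran, in which the bond from sulfur to the saturated ring carbon breaks, to an open-chain thiocarbonyl compound with a cis middle double bond.

Let us read the left side slowly. The ring has six members, one of them sulfur. Going round it we meet S1, C5, C6, C4, C7 and C9. C9 is the saturated ring carbon and carries two methyl groups. C6 carries the difluoromethyl group, and C5, C4 and C7 carry one hydrogen each. The drawing puts double bonds between C7 and C4 and between C6 and C5.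

Now the right side. The ring is gone, and we have an open chain running S1, C5, C6, C4, C7, C9, with sulfur at one terminus and the two methyl groups at the other. S1-C9 breaks. S1-C5 rises to a double bond, C9-C7 rises to a double bond, and C4-C6 rises to a double bond. C7-C4 drops to a single bond, and C6-C5 drops to a single bond.

That is the drawing. What we want now is the path itself, and two conventions go on the board. Energies are given in electronic energy at B3LYP-D3(BJ)/def2-SVP in the gas phase and a barrier is counted from the minimum at the reactant end of the path, unless something else is named. Bond orders are Wiberg bond orders in the IAO basis.

Our eye goes to S1-C9, the bond that breaks: 3% into the stretch of the path in which the bonds change, the electronic energy at B3LYP-D3(BJ)/def2-SVP in the gas phase stands at 6.6 kcal/mol above the minimum at the reactant end of the path; S1-C9 is 2.02 Å long (bond order 0.88).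

How far along the stretch does S1-C9 reach the midpoint of its change? S1-C9 reaches half of its change at 51% of the stretch of the path in which the bonds change.

Where does the transition state lie? The transition state comes at 71% of that stretch.

How high is the barrier? The climb comes out as a barrier of 23.8 kcal/mol above the minimum at the reactant end of the path, in electronic energy at B3LYP-D3(BJ)/def2-SVP in the gas phase. Beside it stands a barrier of 31.6 kcal/mol above the minimum at the reactant end of the path, in electronic energy at ωB97M-V/def2-TZVP//B3LYP-D3(BJ)/def2-SVP in the gas phase.

How far has the bond change come at the transition state? Judged by how far the bond change has come at the transition state, 76% (under 40% early, over 60% late), the transition state is late; the per cent of the stretch says where it lies on the way, which is another measure. The path runs in one stage.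

Again we look at S1-C9: 99% into the stretch of the path in which the bonds change, the electronic energy at B3LYP-D3(BJ)/def2-SVP in the gas phase stands at 22.4 kcal/mol above the minimum at the reactant end of the path; S1-C9 is 2.93 Å long (bond order 0.09).

The path goes on beyond the point at 99% of that stretch: the energy there is still 2.9 kcal/mol above the minimum at the product end of the path. The step as a whole has a reaction energy of 19.5 kcal/mol between the minima at the two ends of the path, in electronic energy at B3LYP-D3(BJ)/def2-SVP in the gas phase.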